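In `C[C:3](C)(/[CH:5]=[CH:2]/c1cccc([N+](=O)[O-])c1)[O:1][C:9]#[N:6]>>C[C:3](C)=[CH:5][C@H:2](c1cccc([N+](=O)[O-])c1)[N:6]=[C:9]=[O:1]`, the bond N6-C2 has to form and the bond O1-C3 has to break. As drawn, from left to right, this step is a [3,3]-sigmatropic rearrangement of an allylic cyanate or thiocyanate to an isocyanate or isothiocyanate. In the reactant, O1 links two carbons: C3, which carries two methyl groups and C5, and C9, which is triply bonded to N6. C5 is double-bonded to C2, and C2 carries the nitrophenyl ring. The six atoms N6, C9, O1, C3, C5 and C2 thus make up an open chain, and the new bond N6-C2 joins its two ends. The drawn product shows what else has to change. C3-C5 rises to a double bond, C5-C2 drops to a single bond, and C9-O1 rises to a double bond. N6-C9, drawn triple in the reactant, is drawn double in the product, which leaves an isocyanate group on C2. In the product, C2 bears a hydrogen, the nitrophenyl ring, C5 and N6, four different groups, and it is drawn with one configuration. At the saddle point, the reacting atoms form a ring of six atoms.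

The saddle point and the minima on both sides were optimised at B3LYP-D3(BJ)/def2-SVP, and every other level named here is a single point on those structures. How high does the saddle point stand above the reactant, and what does each level give for the reaction energy? What follows is electronic energy at B3LYP-D3(BJ)/def2-SVP in the gas phase, with each barrier counted from the reactant at its lowest located minimum, wherever nothing else is named. The step has a barrier that comes to 8.9 kcal/mol in electronic energy above the reactant at its lowest located minimum at B3LYP-D3(BJ)/def2-SVP in the gas phase. For reactant and product, the calculation finds a reaction energy that comes to -25.2 kcal/mol in electronic energy between the reactant and the product, each at its lowest located minimum at B3LYP-D3(BJ)/def2-SVP in the gas phase.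

What happens to these numbers with another basis set? The next level in the series is B3LYP-D3(BJ)/6-31G(d). Its single points yield a barrier that comes to 8.3 kcal/mol in electronic energy above the reactant at its lowest located minimum at B3LYP-D3(BJ)/6-31G(d)//B3LYP-D3(BJ)/def2-SVP in the gas phase. The energy of the whole step comes out as a reaction energy that comes to -22.4 kcal/mol in electronic energy between the reactant and the product, each at its lowest located minimum at B3LYP-D3(BJ)/6-31G(d)//B3LYP-D3(BJ)/def2-SVP in the gas phase. Going from B3LYP-D3(BJ)/def2-SVP to B3LYP-D3(BJ)/6-31G(d)//B3LYP-D3(BJ)/def2-SVP, in electronic energy in the gas phase, moves the barrier, counted from the reactant at its lowest located minimum, by 0.6 kcal/mol: the two values count as about the same.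

What happens with another functional on that basis set? The level to take now is M06-2X/6-31G(d). The saddle point then stands at a barrier that comes to 19.2 kcal/mol in electronic energy above the reactant at its lowest located minimum at M06-2X/6-31G(d)//B3LYP-D3(BJ)/def2-SVP in the gas phase. For the whole step, this series of single points yields a reaction energy that comes to -19.2 kcal/mol in electronic energy between the reactant and the product, each at its lowest located minimum at M06-2X/6-31G(d)//B3LYP-D3(BJ)/def2-SVP in the gas phase. Going from B3LYP-D3(BJ)/def2-SVP to M06-2X/6-31G(d)//B3LYP-D3(BJ)/def2-SVP, in electronic energy in the gas phase, raises the barrier, counted from the reactant at its lowest located minimum, by 10.3 kcal/mol.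

One combination remains in the series, M06-2X/def2-TZVP, which keeps that functional and takes another basis set. Here the step has a barrier that comes to 17.2 kcal/mol in electronic energy above the reactant at its lowest located minimum at M06-2X/def2-TZVP//B3LYP-D3(BJ)/def2-SVP in the gas phase. Reactant and product are separated by a reaction energy that comes to -19.8 kcal/mol in electronic energy between the reactant and the product, each at its lowest located minimum at M06-2X/def2-TZVP//B3LYP-D3(BJ)/def2-SVP in the gas phase. Going from B3LYP-D3(BJ)/def2-SVP to M06-2X/def2-TZVP//B3LYP-D3(BJ)/def2-SVP, in electronic energy in the gas phase, raises the barrier, counted from the reactant at its lowest located minimum, by 8.3 kcal/mol.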